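`C=[C:7](/[CH:6]=[N:4]/N)[CH2:8][CH3:5]`

The ring to keep in mind: at the saddle point the reacting atoms form a ring of six, going round H5, N4, C6, C7, C8, C5. The reaction as drawn is `C=[C:7](/[CH:6]=[N:4]/N)[CH2:8][CH3:5]>>[CH2:5]=[CH2:8].C=[C:7]=[CH:6][NH:4]N`. What changes in this step is this: a hydrogen-nitrogen bond forms, a carbon-carbon bond breaks, a carbon-hydrogen bond breaks, two carbon-carbon single bonds become double bonds and a carbon-nitrogen double bond becomes a single bond; the class of this step holds steps that start from one molecule, taken from a public data set and computed anew, that share one pattern of such changes with it. Membership goes by the changing bonds and by which of them share an atom, not by what else the molecule bears; the largest member has 9 non-hydrogen atoms.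

The reactant is one open-chain molecule, a hydrazone, `C=[C:7](/[CH:6]=[N:4]/N)[CH2:8][CH3:5]`. C6 carries one hydrogen, stands in a double bond to N4 and is joined by a single bond to C7. N4 bears an amino group. C7 bears a terminal methylene group by a double bond, and its third neighbour is C8. C8 is the methylene carbon of an ethyl group whose methyl end is C5, and H5 is one of the three hydrogens on C5. Now the changes. The C5-H5 bond breaks and the N4-H5 bond forms. The C8-C7 bond breaks as well, and the one molecule becomes two. C8-C5 rises to a double bond, C7-C6 rises to a double bond and C6-N4 drops to a single bond. The products are ethene, `[CH2:5]=[CH2:8]`, made up of C5 and C8 with their hydrogens, and an allene, `C=[C:7]=[CH:6][NH:4]N`, in which C7 now stands between two double bonds and N4 bears the former H5, C6 and the amino group.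

Both barriers count from the minimum at the reactant end of the path, at B3LYP-D3(BJ)/def2-SVP in the gas phase, with geometries and harmonic frequencies of that level; in this class one molecule passes through the saddle point. To the electronic barrier is added the change in zero-point energy, the energy that a molecule's vibrations keep even at absolute zero. With zero-point energy the barrier of this step reads 71.2 kcal/mol, in electronic energy 74.9 kcal/mol: they differ by the correction, -3.7 kcal/mol. 33 of this class's steps give a median correction of -4.7 kcal/mol; their middle four fifths span -5.4 kcal/mol to -3.7 kcal/mol; the step told here lies at the upper end of that range. To estimate a further step of this class, take 4.7 kcal/mol off its electronic barrier and expect to be within 1.0 kcal/mol, as for at least four in five counted steps. What the median correction gives here, 70.2 kcal/mol, misses the computed 71.2 kcal/mol by 1.0 kcal/mol: inside the margin.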